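`FC(F)(F)[C:5]#[N+:1][O-:8].O=C1C=CC(=O)[CH:6]=[C:3]1F`

Five atoms carry everything that happens here: C5, N1 and O8 of the nitrile oxide, C6 and C3 of the quinone. At the transition state the reacting atoms form a ring of five atoms, and it pays to be clear what each of them brings before any number is asked for.

The first partner is `FC(F)(F)[C:5]#[N+:1][O-:8]`. C5 bears the trifluoromethyl group and is drawn with a triple bond to N1, which holds a formal positive charge; O8 holds the negative one. The second partner is `O=C1C=CC(=O)[CH:6]=[C:3]1F`, a six-membered ring with two carbonyl groups. C3 bears a fluorine, C6 a hydrogen, and a double bond joins them. The product is `O=C1C=CC(=O)[C@@H:6]2[C:5](C(F)(F)F)=[N:1][O:8][C@:3]12F`.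

Reading one drawing against the other gives the list of changes. C5-C6 forms. O8-C3 forms. C5-N1 drops to a double bond, and C6-C3 drops to a single bond. Two new bonds close the ring, so the product has a five-membered ring fused to the six-membered one along C6 and C3, with the fluorine still on C3.

The drawings stop there, and a sceptic has to ask what they leave open. Where do the four ends stand when the bond changes start? How high is the climb? Do the two new bonds change side by side, or one after the other? How complete are they at the product end?

Any answer needs its conventions fixed. On the energies, barriers are counted from the complex of the two partners; unless something else is named they are given in electronic energy, in the gas phase, at B3LYP-D3(BJ)/def2-SVP. On the bonds, bond orders are Wiberg bond orders in the IAO basis.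

Begin at the reactant end, with the two gaps that have to close, carbon to carbon and oxygen to carbon: at 3% of the stretch of the path in which the bonds change the electronic energy at B3LYP-D3(BJ)/def2-SVP in the gas phase is 7.9 kcal/mol above the complex of the two partners, with C5-C6 at 2.48 Å (bond order 0.07), O8-C3 at 2.65 Å (0.05).

The next thing to know is the top of the path. Where does it lie? In the calculation, the transition state lies at 28% of the stretch of the path in which the bonds change. For the height, the path's own level yields a 12.7 kcal/mol barrier in electronic energy above the complex of the two partners at B3LYP-D3(BJ)/def2-SVP in the gas phase. One functional alone is thin ground for a barrier, and on the same geometries the second level returns a 15.9 kcal/mol barrier in electronic energy above the complex of the two partners at ωB97M-V/def2-TZVP//B3LYP-D3(BJ)/def2-SVP in the gas phase.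

Now the sequence. What has to be known is how each new bond progresses over the whole stretch, and each has its own midpoint. For the carbon-carbon bond, C5-C6 reaches half of its change at 38% of the stretch of the path in which the bonds change; for the oxygen-carbon bond, O8-C3 reaches half of its change at 63% of that stretch. The computed order is then plain: along the path O8-C3 lags behind C5-C6.

What remains is the product end, where the same two distances and the energy are worth one more look: at 98% of the stretch of the path in which the bonds change the electronic energy at B3LYP-D3(BJ)/def2-SVP in the gas phase is 30.1 kcal/mol below the complex of the two partners, with C5-C6 at 1.53 Å (bond order 0.96), O8-C3 at 1.56 Å (0.83).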